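`C[C@H:5]([C:4](CC#N)=[O:6])[Si:3](C)(C)C>>C/[CH:5]=[C:4](\CC#N)[O:6][Si:3](C)(C)C`

`CO[C:4](=[O:6])[C@H:5](C)[Si:3](C)(C)C>>CO/[C:4]([O:6][Si:3](C)(C)C)=[CH:5]\C`

Taken from left to right as drawn, the one reaction is a 1,3-shift of a silyl group from carbon to oxygen and so is the other.

A single group separates the two reactions: C4 carries a cyanomethyl group in the cyanomethyl member and a methoxy group in the methoxy member. On the left-hand side of each reaction stands one molecule, a carbonyl compound in which C4 is double-bonded to O6 and singly bonded to C5. C5 is a stereocentre bearing a methyl group, a hydrogen and a trimethylsilyl group attached through Si3. The left-hand side is thus a ketone in the cyanomethyl member and a methyl ester in the methoxy member. The right-hand side of each reaction is an isomer of its left-hand side: a silyl enol ether in the cyanomethyl member and a silyl ketene acetal in the methoxy member. In both members the Si3-O6 bond forms and the Si3-C5 bond breaks. C5-C4 rises to a double bond, and C4-O6 drops to a single bond. The changed group stands on C4 on both sides, so it sits on an atom whose bonds change, next to C5 and O6. It is attached through a methylene carbon in the cyanomethyl member, with the cyano group further off, and through oxygen in the methoxy member.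

What is compared throughout is the reaction energy at B3LYP-D3(BJ)/def2-SVP in the gas phase; neither kind of energy has structures of its own: structures and harmonic frequencies are those of B3LYP-D3(BJ)/def2-SVP; two reaction energies within 1.0 kcal/mol of each other are too close to call; otherwise the more negative one is named as the lower; both reaction energies are defined alike: the difference between the reactant and the product, each at its lowest located minimum, with the left-hand side subtracted; free energy is meant at 298.15 K, with each molecule as an ideal gas at 1 atm. In electronic energy the cyanomethyl member shows a reaction energy of -9.4 kcal/mol, the methoxy member one of 6.8 kcal/mol, so that the cyanomethyl member lies 16.2 kcal/mol lower. The cyanomethyl member has a reaction energy of -10.6 kcal/mol in free energy, the methoxy member one of 4.9 kcal/mol, so that the cyanomethyl member lies 15.5 kcal/mol lower. The difference, the methoxy member's reaction energy less the cyanomethyl member's, is itself a reaction energy: that of a formal exchange, the methoxy member's reaction run forwards and the cyanomethyl member's run backwards. The shifts from electronic energy to free energy are -1.2 kcal/mol (the cyanomethyl member) and -1.9 kcal/mol (the methoxy member); the difference reads +16.2 kcal/mol in electronic energy and +15.5 kcal/mol in free energy and so changes by 0.7 kcal/mol. The count for this class covers 196 pairs built from 185 reactions: the median sizes are 0.5 kcal/mol for the shift of a reaction energy and 0.6 kcal/mol for the change of a difference; in eight pairs out of ten the change stays at 1.2 kcal/mol or less; a lower member can be named in electronic energy in 145 pairs: in free energy the same member is lower in 136, the other in none, and the call is too close in 9; that count includes this pair. Looking ahead to the next pair of this class, carry the difference in electronic energy over unchanged; eight times out of ten the difference in free energy lies within 1.2 kcal/mol of that; the ranking is kept in 136 of 145 ranked pairs; for a single reaction energy the median shift, 0.5 kcal/mol, is not above the 0.6 kcal/mol by which a difference changes; the 1.2 kcal/mol reflects how the differences scatter, not how accurate the harmonic treatment is. In this pair the difference changes by 0.7 kcal/mol, within the rule's 1.2 kcal/mol; the ranking is the same both times: the cyanomethyl member lies lower in electronic energy and in free energy.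

How often such an estimate holds was counted on some computed cases of the class; for further cases it may hold less often.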